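Question: follow the step `CC(=O)[C@:3]1(C)[CH2:6][N:9]1[N:1]=O>>CC(=O)[C:3](C)=[CH2:6].O=[N+:1]=[N-:9]` from its reactant to its products, and say how high the barrier is and in what order the bonds change.

Answer: At the reactant end of the path stands `CC(=O)[C@:3]1(C)[CH2:6][N:9]1[N:1]=O`. It holds a three-membered ring of one nitrogen atom and two carbon atoms. The ring atoms carry the labels C3, C6 and N9. C3 bears a methyl group and an acetyl group. C6 is a methylene group. N9 bears the nitroso group, whose nitrogen is N1. As drawn, from left to right, this step is a cheletropic loss of nitrous oxide from an N-nitrosoaziridine.

C3 and C6 end up in `CC(=O)[C:3](C)=[CH2:6]`, with the acetyl group and the methyl group still on C3. N9 and N1 end up in `O=[N+:1]=[N-:9]`, with the oxygen atom still on N1. Two bonds break, C3-N9 and C6-N9. The remaining ring bond, C3-C6, rises to a double bond, and so does N9-N1. The acetyl group keeps its carbon-oxygen double bond on both sides of the drawing. What stays open is the height of the barrier, the place of the transition state and the sequence of the two breaks.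

Here bond orders are Wiberg bond orders in the IAO basis. Throughout, barriers are counted from the minimum at the reactant end of the path; unless something else is named they are given in electronic energy, in the gas phase, at B3LYP-D3(BJ)/def2-SVP. The atoms to look at are N9 and its two ring neighbours, C3 and C6. In the calculation, 3% into the stretch of the path in which the bonds change, the electronic energy at B3LYP-D3(BJ)/def2-SVP in the gas phase stands at 11.1 kcal/mol above the minimum at the reactant end of the path; C3-N9 is 1.49 Å long (bond order 0.90), C6-N9 is 1.48 Å long (0.90).

How high is the barrier? The calculation gives a barrier of 21.2 kcal/mol in electronic energy above the minimum at the reactant end of the path at B3LYP-D3(BJ)/def2-SVP in the gas phase. Beside it stands a barrier of 23.6 kcal/mol in electronic energy above the minimum at the reactant end of the path at ωB97M-V/def2-TZVP//B3LYP-D3(BJ)/def2-SVP in the gas phase.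

Where does the transition state lie? The transition state comes at 43% of the stretch of the path in which the bonds change. The two breaking bonds have made 34% of their change in bond order at the transition state, on average: by that measure (under 40% early, over 60% late) it is early; where it lies on the way, in per cent of the stretch, is another measure. Its shape is s-trans: the non-reacting carbonyl group on C3 has its oxygen on the side of its bond to C3 away from the forming double bond C3-C6.

Which of the two ring bonds to N9 has come further at the transition state? C3-N9 is further along than C6-N9 at the transition state. Do C3-N9 and C6-N9 change together or one after the other? Along the path C3-N9 changes before C6-N9. C3-N9 is half changed at 44% of the stretch of the path in which the bonds change, and C6-N9 is half changed at 68% of that stretch. The path runs in one stage.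

The bonds to look at now are again C3-N9 and C6-N9. Then, 98% into the stretch of the path in which the bonds change, the electronic energy at B3LYP-D3(BJ)/def2-SVP in the gas phase stands at 6.6 kcal/mol below the minimum at the reactant end of the path; C3-N9 is 2.60 Å long (bond order 0.02), C6-N9 is 2.24 Å long (0.09). The point at 98% of that stretch is not the path's end: its energy stands 23.8 kcal/mol above the minimum at the product end of the path. For the whole step the calculation finds a -30.4 kcal/mol reaction energy in electronic energy between the minima at the two ends of the path at B3LYP-D3(BJ)/def2-SVP in the gas phase.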